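What is the barrier for the loss of dinitrogen from `CC[C@@H:3](C)[C:2](=O)[CH:6]=[N+:1]=[N-:8]`, which gives the ketene `CC[C@@H](C)C=C=O` and `N#N`, and how does the figure depend on the kind of energy and the level quoted?

C2 carries the carbonyl oxygen and is bonded to C3, a carbon bearing a methyl group, an ethyl group and one hydrogen. On the other side of C2 stands C6, which bears one hydrogen and the diazo nitrogens N1 and N8. As drawn, C3-C6 forms, C3-C2 breaks and C6-N1 breaks, while C2-C6 gains double-bond character and N1-N8 becomes a triple bond. The alkyl group thus moves from C2 to C6, and N1 and N8 leave as dinitrogen.

The forecaster reasoned that migration and nitrogen loss would run as one concerted step. The forecaster expected the departure of dinitrogen to govern the barrier. Conjugation of the diazo carbon with the carbonyl should be lost on the way up, and that loss should cost energy. The diazo group was thought to be a high-energy function. The strong triple bond of free dinitrogen should release more energy than the change from conjugated ketone to ketene would cost.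

Energies are given in electronic energy at ωB97M-V/def2-TZVP//B3LYP-D3(BJ)/def2-SVP in the gas phase, unless something else is named, and a barrier is counted from the reactant at its lowest located minimum. The calculation finds a barrier of 33.8 kcal/mol in electronic energy above the reactant at its lowest located minimum at ωB97M-V/def2-TZVP//B3LYP-D3(BJ)/def2-SVP in the gas phase for this step. The blind forecast of 28.0 kcal/mol for the barrier in electronic energy above the reactant at its lowest located minimum at ωB97M-V/def2-TZVP//B3LYP-D3(BJ)/def2-SVP in the gas phase came out 5.8 kcal/mol too low. Overall the step has a -32.5 kcal/mol reaction energy in electronic energy between the separate, relaxed molecules of the two sides at ωB97M-V/def2-TZVP//B3LYP-D3(BJ)/def2-SVP in the gas phase. The blind forecast of -28.0 kcal/mol for the reaction energy in electronic energy between the separate, relaxed molecules of the two sides at ωB97M-V/def2-TZVP//B3LYP-D3(BJ)/def2-SVP in the gas phase came out 4.5 kcal/mol too high.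

The same saddle point can be quoted in other kinds of energy. With zero-point energy it stands at a barrier of 30.5 kcal/mol in electronic energy with zero-point energy above the reactant at its lowest located minimum at ωB97M-V/def2-TZVP//B3LYP-D3(BJ)/def2-SVP in the gas phase. Enthalpy comes next, with a barrier of 31.0 kcal/mol in enthalpy above the reactant at its lowest located minimum at ωB97M-V/def2-TZVP//B3LYP-D3(BJ)/def2-SVP in the gas phase. The free energy of activation is the Gibbs energy of the saddle point minus that of the reactant, the quantity that enters a rate expression. The harmonic treatment yields a barrier of 30.6 kcal/mol in free energy (harmonic, 1 atm) above the reactant at its lowest located minimum at ωB97M-V/def2-TZVP//B3LYP-D3(BJ)/def2-SVP in the gas phase. Its counterpart on the other standard state is a barrier of 30.6 kcal/mol in free energy (harmonic, 1 M) above the reactant at its lowest located minimum at ωB97M-V/def2-TZVP//B3LYP-D3(BJ)/def2-SVP in the gas phase. Treating the low modes after Grimme brings a barrier of 30.3 kcal/mol in free energy (low modes after Grimme, 1 atm) above the reactant at its lowest located minimum at ωB97M-V/def2-TZVP//B3LYP-D3(BJ)/def2-SVP in the gas phase, and the standard state of that treatment can be changed as well, to give a barrier of 30.3 kcal/mol in free energy (low modes after Grimme, 1 M) above the reactant at its lowest located minimum at ωB97M-V/def2-TZVP//B3LYP-D3(BJ)/def2-SVP in the gas phase. Taken as a correction on its own, going from electronic energy to free energy (low modes after Grimme, 1 atm) at B3LYP-D3(BJ)/def2-SVP in the gas phase lowers the barrier, counted from the reactant at its lowest located minimum, by 3.5 kcal/mol.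

The geometries can also stay fixed while the electronic energy is evaluated anew. With the saddle point and the minima on both sides kept as optimised at B3LYP-D3(BJ)/def2-SVP, the barrier in electronic energy above the reactant at its lowest located minimum in the gas phase comes to 42.1 kcal/mol at B3LYP-D3(BJ)/def2-SVP, 37.3 kcal/mol at B3LYP-D3(BJ)/def2-TZVP, 41.8 kcal/mol at PBE0-D3(BJ)/def2-TZVP, 39.1 kcal/mol at ωB97X-D/def2-TZVP and 33.8 kcal/mol at ωB97M-V/def2-TZVP. Step by step, in electronic energy in the gas phase, the change from B3LYP-D3(BJ)/def2-SVP to B3LYP-D3(BJ)/def2-TZVP//B3LYP-D3(BJ)/def2-SVP lowers the barrier, counted from the reactant at its lowest located minimum, by 4.7 kcal/mol. Next, in electronic energy in the gas phase, the change from B3LYP-D3(BJ)/def2-SVP to ωB97X-D/def2-TZVP//B3LYP-D3(BJ)/def2-SVP lowers the barrier, counted from the reactant at its lowest located minimum, by 3.0 kcal/mol. Finally, in electronic energy in the gas phase, the change from B3LYP-D3(BJ)/def2-SVP to PBE0-D3(BJ)/def2-TZVP//B3LYP-D3(BJ)/def2-SVP moves the barrier, counted from the reactant at its lowest located minimum, by 0.2 kcal/mol, which counts as about the same.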